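Student: How high is the barrier for this hydrogen move, and how far does the number differ from level to level?

Tutor: Start with the drawing: `Clc1ccc([C:6](=[CH:7]/[CH:2]=[CH2:5])/[CH:3]=[CH:8]\[CH3:9])cc1>>Clc1ccc([C:6](/[CH:7]=[CH:2]\[CH3:5])=[CH:3]/[CH:8]=[CH2:9])cc1`. On the left, H9 sits on C9, a methyl carbon at one end of a chain of seven carbons, and C9 is joined to C8. The other end of the chain is C5, a methylene end joined to C2. Between the two ends the chain runs through C8, C3, C6, C7 and C2. The chlorophenyl ring is bonded to C6, the middle carbon of the chain, so it stands away from both C9 and C5 in the drawing.

Now compare the two sides. H9-C9 breaks and H9-C5 forms. C9-C8, C3-C6 and C7-C2 each rise to a double bond, while C8-C3, C6-C7 and C2-C5 each drop to a single bond. Take away the labels and both sides are one compound, `C=C/C=C(\C=C/C)c1ccc(Cl)cc1`.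

The step drawn here, read from left to right, is a [1,7]-sigmatropic hydrogen shift.

The saddle point and the minima on both sides were optimised at B3LYP-D3(BJ)/def2-SVP, and every other level here is a single point on those geometries. How high is the saddle point at that level? What separates the two sides in energy? And what does each other level give?

What follows is electronic energy at B3LYP-D3(BJ)/def2-SVP in the gas phase wherever nothing else is named, with each barrier counted from the reactant at its lowest located minimum. The step has a barrier in electronic energy above the reactant at its lowest located minimum at B3LYP-D3(BJ)/def2-SVP in the gas phase that comes to 20.8 kcal/mol. It comes with a 0.0 kcal/mol reaction energy in electronic energy between the separate, relaxed molecules of the two sides at B3LYP-D3(BJ)/def2-SVP in the gas phase.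

The first single point leaves out the dispersion term. Here the step has a barrier in electronic energy above the reactant at its lowest located minimum at B3LYP/def2-SVP//B3LYP-D3(BJ)/def2-SVP in the gas phase that comes to 21.7 kcal/mol. Beside it stands a 0.0 kcal/mol reaction energy in electronic energy between the separate, relaxed molecules of the two sides at B3LYP/def2-SVP//B3LYP-D3(BJ)/def2-SVP in the gas phase. At B3LYP-D3(BJ)/def2-SVP, in electronic energy, the D3(BJ) dispersion term moves the barrier, counted from the reactant at its lowest located minimum, by 0.9 kcal/mol, which counts as about the same.

Then comes another functional on the same basis set. The step now has a barrier in electronic energy above the reactant at its lowest located minimum at PBE0-D3(BJ)/def2-SVP//B3LYP-D3(BJ)/def2-SVP in the gas phase that comes to 19.0 kcal/mol. Beside it stands a 0.0 kcal/mol reaction energy in electronic energy between the separate, relaxed molecules of the two sides at PBE0-D3(BJ)/def2-SVP//B3LYP-D3(BJ)/def2-SVP in the gas phase. In electronic energy in the gas phase, the change from B3LYP-D3(BJ)/def2-SVP to PBE0-D3(BJ)/def2-SVP//B3LYP-D3(BJ)/def2-SVP lowers the barrier, counted from the reactant at its lowest located minimum, by 1.8 kcal/mol.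

A third functional comes next, again on that basis set. With it the step has a barrier in electronic energy above the reactant at its lowest located minimum at ωB97X-D/def2-SVP//B3LYP-D3(BJ)/def2-SVP in the gas phase that comes to 23.3 kcal/mol. Beside it stands a 0.0 kcal/mol reaction energy in electronic energy between the separate, relaxed molecules of the two sides at ωB97X-D/def2-SVP//B3LYP-D3(BJ)/def2-SVP in the gas phase. In electronic energy in the gas phase, the change from B3LYP-D3(BJ)/def2-SVP to ωB97X-D/def2-SVP//B3LYP-D3(BJ)/def2-SVP raises the barrier, counted from the reactant at its lowest located minimum, by 2.6 kcal/mol.

Finally, keep that functional and change the basis set. The step has a barrier in electronic energy above the reactant at its lowest located minimum at ωB97X-D/def2-TZVP//B3LYP-D3(BJ)/def2-SVP in the gas phase that comes to 25.1 kcal/mol. Beside it stands a 0.0 kcal/mol reaction energy in electronic energy between the separate, relaxed molecules of the two sides at ωB97X-D/def2-TZVP//B3LYP-D3(BJ)/def2-SVP in the gas phase. In electronic energy in the gas phase, the change from B3LYP-D3(BJ)/def2-SVP to ωB97X-D/def2-TZVP//B3LYP-D3(BJ)/def2-SVP raises the barrier, counted from the reactant at its lowest located minimum, by 4.4 kcal/mol.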